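Look at the reaction on the board: `CC(=O)O[C:9]([CH:7]=[CH2:8])=[CH2:2].c1coc(C[CH:4]=[O:3])c1>>CC(=O)O[C:9]1=[CH:7][CH2:8][O:3][C@H:4](Cc2ccco2)[CH2:2]1`. The forecaster reasoned at once that the oxygen of the acetoxy group on C9 would push electron density onto the end carbon beside it, C2.

Before you follow that thought, name what you are looking at. The step drawn here, read from left to right, is a hetero-Diels-Alder reaction of a diene with a heterodienophile. Here partner A is `[CH2:8]=[CH:7][C:9](=[CH2:2])OC(C)=O`, which bears C2, C7, C8 and C9, and partner B is `[O:3]=[CH:4]Cc1ccco1`, which bears O3 and C4. Two bonds form: C2-C4 and C8-O3. C9-C7 rises to a double bond, while C2-C9, C7-C8 and C4-O3 each drop to a single bond. The product holds a six-membered ring of C9, C7, C8, O3, C4 and C2.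

Now back to the forecaster. Where should the electron density on C2 go? The forecaster judged C4 to be the electrophilic end of the aldehyde, while O3 would be its nucleophilic end. C2 should then pair with C4. That pairing should give a short, developed C2-C4 bond at the transition state, while C8-O3 would still be long and would close mainly afterward.

What about the barrier? The forecaster argued that an unactivated aldehyde should be a sluggish match for a diene with only an ester oxygen as its donor, and it expected a barrier to match. And the overall look of the transition state? The forecaster concluded from the two bonds together that it would be central between reactants and product.

Now turn to the calculation, and start with the geometry. This is the exo path, and the reacting atoms form a ring of six atoms at the transition state. The saddle point carries a single imaginary frequency of 537i cm-1.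

How long is the new carbon-carbon bond there? The optimised structure has a C2-C4 distance of 2.06 Å at the transition state. The forecast of 2.02 Å for C2-C4 came out 0.04 Å too short, which counts as a hit.

And the carbon-oxygen bond? Here the calculation has a C8-O3 distance of 2.03 Å. The forecast of 2.50 Å for C8-O3 came out 0.47 Å too long.

For comparison, the finished ring has a C2-C4 distance of 1.53 Å at the product end of the path and a C8-O3 distance of 1.41 Å.

Distances are one measure, and bond orders are another. The charges are IAO charges and the bond orders are of Wiberg's kind, in the IAO basis, at B3LYP-D3(BJ)/def2-SVP. The saddle point has a bond order of 0.46 for C2-C4 at the transition state and a bond order of 0.35 for C8-O3. Next come a bond order of 1.39 for C2-C9, a bond order of 1.48 for C7-C8 and a bond order of 1.45 for C4-O3. The bond between the two inner diene carbons has a bond order of 1.37 for C9-C7.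

How far have the new bonds come? Put as progress, C2-C4 has covered 47% of the way to its product bond order, and C8-O3 has covered 36% of the way to its product bond order. On average the two forming bonds stand at 42% of their change in bond order. The two forming bonds show a synchronicity of 0.87 at the transition state.

So where does the transition state stand on the path? The blind forecast that the transition state would be central holds: the saddle point is central. Along the path the bonds change in one stage.

Now you can turn to the energy. Unless something else is named, an energy here is an electronic energy at ωB97X-D/def2-TZVP on geometries from B3LYP-D3(BJ)/def2-SVP in the gas phase and a barrier is counted from the separated molecules. What does it cost to reshape the two molecules? The electronic distortion energy of partner B at B3LYP-D3(BJ)/def2-SVP in the gas phase, 14.8 kcal/mol, is smaller than that of partner A, 27.6 kcal/mol. Against that cost stands an electronic interaction energy of -25.0 kcal/mol between the two distorted partners at the transition state at B3LYP-D3(BJ)/def2-SVP in the gas phase.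

And the step as a whole? The calculation gives a -30.2 kcal/mol reaction energy at ωB97X-D/def2-TZVP//B3LYP-D3(BJ)/def2-SVP in the gas phase, in electronic energy, between the separate, relaxed molecules of the two sides.

That leaves the question of how high the climb is. You meet two values. The first is a barrier of 17.3 kcal/mol at B3LYP-D3(BJ)/def2-SVP in the gas phase, in electronic energy, above the separated molecules. The second is a barrier of 23.6 kcal/mol at ωB97X-D/def2-TZVP//B3LYP-D3(BJ)/def2-SVP in the gas phase, in electronic energy, above the separated molecules. The blind forecast of 27.0 kcal/mol for the barrier in electronic energy above the separated molecules at ωB97X-D/def2-TZVP//B3LYP-D3(BJ)/def2-SVP in the gas phase came out 3.4 kcal/mol too high.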